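In `COC(=O)O[C@H]1C[C@@:5]2(C)[N:3]=[N:1][C@@H:7]1[N:4]=[N:2]2>>COC(=O)O[C@H]1C[C:5](C)=[N:3][N:1]=[CH:7]1.[N:4]#[N:2]`, C5 carries a methyl group and is bonded to the ring methylene carbon, while C7 carries a hydrogen and is bonded to the ring carbon that holds the methyl carbonate group through oxygen. The step drawn here, read from left to right, is a retro-Diels-Alder loss of dinitrogen from the bridged adduct of an azine and an alkene or allene. The reactant is a bicycle with C5 and C7 as its bridgeheads, and three bridges of two atoms each link them: the doubly bonded pair N1 and N3, the doubly bonded pair N2 and N4, and the two ring carbons. Two single bonds break, C5-N2 and N4-C7, and these are the links that tie the N2 and N4 bridge to the bridgeheads. That bridge leaves as dinitrogen, in which N2-N4 rises to a triple bond. The bicycle becomes a monocycle of six atoms. In it, C5-N3 rises to a double bond, and C5 now bears the methyl group, the methylene carbon and N3. C7-N1 also rises to a double bond, and C7 now bears the hydrogen, the oxygen-bearing ring carbon and N1. N1-N3 drops to a single bond. In the steps of this class one molecule passes through the saddle point; either barrier is a height above the reactant at its lowest located minimum; energies, harmonic frequencies and geometries are from B3LYP-D3(BJ)/def2-SVP, gas phase. To the electronic barrier is added the change in zero-point energy, the energy that a molecule's vibrations keep even at absolute zero. This step's barrier goes from 9.5 kcal/mol in electronic energy to 7.7 kcal/mol with zero-point energy: by -1.8 kcal/mol. Four in five of 562 counted steps of the class show a correction from -2.0 kcal/mol to -1.7 kcal/mol, median -1.9 kcal/mol; this step's correction lies inside that range. An estimate for a further step of the class: its electronic barrier with 1.9 kcal/mol taken off, give or take 0.2 kcal/mol; at least four counted steps in five bear that out. Checked on this step itself: 7.6 kcal/mol from the rule, 7.7 kcal/mol from the calculation, a distance of 0.1 kcal/mol, inside the margin.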